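Which bonds have to be made and broken, atom by atom, in `COC[C:9]#[N+:3][CH-:7][C:6](OC)=[O:8]>>COC[c:9]1[n:3][cH:7][c:6](OC)[o:8]1`? C9-O8 forms, and no bond is drawn as breaking. The drawn product holds a five-membered ring. C6-O8 drops to a single bond, and C7-C6 gains double-bond character. C9-N3 is drawn triple on the left and lies in the ring on the right. The formal plus on N3 and the formal minus on C7 are gone on the right. The methoxymethyl group on C9 and the methoxy group on C6 are carried along.

The step drawn here, read from left to right, is a ring closure of a C-acyl nitrile ylide to an oxazole.

How high is the saddle point between these two ends? A careful reader asks two things of any answer: which kind of energy, and counted from where? Here the level is ωB97M-V/def2-TZVP//B3LYP-D3(BJ)/def2-SVP in the gas phase, energies are told in electronic energy and a barrier is measured from the reactant at its lowest located minimum, save where something else is named. On that convention the saddle point presents a barrier of 7.3 kcal/mol above the reactant at its lowest located minimum, in electronic energy at ωB97M-V/def2-TZVP//B3LYP-D3(BJ)/def2-SVP in the gas phase.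

Is a bare electronic figure enough? It leaves out the vibrations at both ends of the count. With them, the calculation arrives at a barrier of 6.9 kcal/mol above the reactant at its lowest located minimum, in electronic energy with zero-point energy at ωB97M-V/def2-TZVP//B3LYP-D3(BJ)/def2-SVP in the gas phase. What about the thermal terms? The climb comes out as a barrier of 6.5 kcal/mol above the reactant at its lowest located minimum, in enthalpy at ωB97M-V/def2-TZVP//B3LYP-D3(BJ)/def2-SVP in the gas phase. The same comparison can be made at the level of the geometries. The barrier, counted from the reactant at its lowest located minimum, moves by 0.8 kcal/mol when enthalpy takes the place of electronic energy at B3LYP-D3(BJ)/def2-SVP in the gas phase: the two values count as about the same.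

The free energy of activation is the free energy of the saddle point minus that of the starting minimum, the difference that enters transition state theory for the rate constant. With every mode treated as harmonic, the step has a barrier of 7.3 kcal/mol above the reactant at its lowest located minimum, in free energy (harmonic, 1 atm) at ωB97M-V/def2-TZVP//B3LYP-D3(BJ)/def2-SVP in the gas phase. Does the standard state matter? The other choice gives a barrier of 7.3 kcal/mol above the reactant at its lowest located minimum, in free energy (harmonic, 1 M) at ωB97M-V/def2-TZVP//B3LYP-D3(BJ)/def2-SVP in the gas phase. And the low modes, which a harmonic count may treat poorly? Their treatment after Grimme leads to a barrier of 7.3 kcal/mol above the reactant at its lowest located minimum, in free energy (low modes after Grimme, 1 atm) at ωB97M-V/def2-TZVP//B3LYP-D3(BJ)/def2-SVP in the gas phase. Under the other standard state, that treatment gives a barrier of 7.3 kcal/mol above the reactant at its lowest located minimum, in free energy (low modes after Grimme, 1 M) at ωB97M-V/def2-TZVP//B3LYP-D3(BJ)/def2-SVP in the gas phase.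

Where does the count start? The left side of the step is one molecule, `COCC#[N+][CH-]C(=O)OC`, with no partners to separate. The path has a minimum of its own at its reactant end, and that is a starting point to test. From there the saddle point presents a barrier of 7.3 kcal/mol above the minimum at the reactant end of the path, in electronic energy at ωB97M-V/def2-TZVP//B3LYP-D3(BJ)/def2-SVP in the gas phase.

And where does the step lead, to `COCc1ncc(OC)o1`? The step shows a -24.2 kcal/mol reaction energy between the minima at the two ends of the path, in electronic energy at ωB97M-V/def2-TZVP//B3LYP-D3(BJ)/def2-SVP in the gas phase. The step also shows a -17.0 kcal/mol reaction energy between the minima at the two ends of the path, in electronic energy at B3LYP-D3(BJ)/def2-SVP in the gas phase.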